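`C[C:9](C(=O)N[CH:2](N)[OH:5])=[O:6]`

The bonds to make and break sit among C9, O6, C2, O5, H2 and H5, in this reaction: `C[C:9](C(=O)N[CH:2](N)[OH:5])=[O:6]>>C[CH:9](C(=O)N[C:2](N)=[O:5])[OH:6]`. A class here gathers steps in which the same bonds change; in this step a carbon-hydrogen bond forms, a hydrogen-oxygen bond forms, a carbon-hydrogen bond breaks, a hydrogen-oxygen bond breaks, a carbon-oxygen single bond becomes a double bond and a carbon-oxygen double bond becomes a single bond; its fellow members are steps that start from one molecule, from two public data sets, recomputed here. For the class it counts which bonds change and which of them share an atom, nothing else in the molecule; no member has more than 10 non-hydrogen atoms.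

Reactant first, for later me: one open-chain molecule, a keto amide. C9 is the ketone carbon; it carries a methyl group, the double bond to O6 and the amide carbonyl carbon. The amide nitrogen bears C2, and C2 has four substituents: that nitrogen, an amino group, H2 and the hydroxyl oxygen O5, which holds H5. Two atoms, the amide carbon and its nitrogen, stand between C9 and C2.

Two hydrogens change partners in the same step. C2-H2 breaks and C9-H2 forms, taking H2 from carbon to carbon. O5-H5 breaks and O6-H5 forms, taking H5 from oxygen to oxygen. C2-O5 rises to a double bond, and C9-O6 drops to a single bond. At the saddle point, the reacting atoms C9, H2, C2, O5, H5 and O6 form a ring of six atoms.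

New in the product: C9 is now a secondary alcohol carbon, bearing the former H2 and the hydroxyl oxygen O6 with the former H5, and C2 is now a carbonyl carbon, double bonded to O5 and flanked by two nitrogens, which makes the end of the chain an acyl urea.

The two barriers told here count from the minimum at the reactant end of the path; in this class one molecule passes through the saddle point; all at B3LYP-D3(BJ)/def2-SVP, geometries and harmonic frequencies too, as an ideal gas at 298.15 K and 1 atm. A free energy of activation holds more than the electronic barrier: the changes in zero-point energy and thermal enthalpy, and the entropy change times minus the temperature. This step's barrier goes from 33.1 kcal/mol in electronic energy to 30.6 kcal/mol in free energy: by -2.5 kcal/mol. 76 steps counted for the class: a median correction of -3.2 kcal/mol, four in five between -4.3 kcal/mol and -2.5 kcal/mol; this step's correction lies at the upper end of that range. With only the electronic barrier of a further step in hand: take off 3.2 kcal/mol, keep 1.1 kcal/mol as margin; at least four of five counted steps lay inside. What the median correction gives here, 29.9 kcal/mol, misses the computed 30.6 kcal/mol by 0.7 kcal/mol: inside the margin.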